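On seeing `C[CH:6](C)[CH:1](O)[CH2:5][O:7]O>>C[CH:6](C)[CH2:5][CH:1](O)[O:7]O`, the forecaster pictured both migrating groups bridging one carbon-carbon bond at once. What does the drawing itself say? C1 carries the hydroxyl group and the isopropyl group, whose central carbon is C6, and C5 carries the peroxy oxygen O7. In the product, C6 is bonded to C5 and O7 to C1. So C6-C5 and C1-O7 form, while C1-C6 and C5-O7 break, and the reacting atoms of the transition state make up a ring of four.

What would such an arrangement cost? The forecaster reasoned that two partial bonds held over a single carbon-carbon bond would overlap poorly. It argued that no fully formed bond would repay the two being broken. Could the substituents help? The hydroxyl on C1 should donate into the deficiency developing there as the isopropyl group leaves. Lone pairs on the peroxy oxygen should ease its own bridging. The forecaster judged that this help would take away only part of the cost.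

What would the transition state look like? The forecaster reasoned that the reacting bonds would be nearly symmetric in character. It concluded that the transition state would be central. And how long would the two breaking bonds be at that point? The forecaster expected C1-C6 to be clearly broken yet still interacting. It reasoned that oxygen would bridge more compactly than carbon, so C5-O7 should be the shorter of the two.

The height of the climb is the thing to settle now, and its terms have to be fixed beforehand. Barriers are counted from the minimum at the reactant end of the path; unless something else is named they are given in electronic energy, in the gas phase, at ωB97M-V/def2-TZVP//B3LYP-D3(BJ)/def2-SVP. The calculation arrives at a barrier in electronic energy above the minimum at the reactant end of the path at ωB97M-V/def2-TZVP//B3LYP-D3(BJ)/def2-SVP in the gas phase that comes to 98.2 kcal/mol. The blind forecast of 55.0 kcal/mol for the barrier in electronic energy above the minimum at the reactant end of the path at ωB97M-V/def2-TZVP//B3LYP-D3(BJ)/def2-SVP in the gas phase lies 43.2 kcal/mol under the calculated value.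

What of the two ends of the path themselves? Next comes a -3.6 kcal/mol reaction energy in electronic energy between the minima at the two ends of the path at ωB97M-V/def2-TZVP//B3LYP-D3(BJ)/def2-SVP in the gas phase.

Now the geometry, beginning with the carbon-carbon bond that breaks. The optimised structures have C1-C6 at 1.54 Å at the reactant end of the path and C1-C6 at 2.30 Å at the transition state. The forecast of 2.15 Å for C1-C6 is 0.15 Å shorter than the calculated value and counts as a hit.

And the carbon-oxygen bond that breaks? Here the computed path has C5-O7 at 1.41 Å at the reactant end of the path and C5-O7 at 2.04 Å at the transition state. The forecast of 1.95 Å for C5-O7 is 0.09 Å shorter than the calculated value and counts as a hit.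

What about the two bonds that form? The saddle point has C6-C5 at 2.11 Å and C1-O7 at 2.33 Å. The path ends with C6-C5 at 1.54 Å at the product end of the path and C1-O7 at 1.44 Å.

Distances need a second measure beside them, and the bond orders are of Wiberg's kind, in the IAO basis and the charges are IAO charges, at B3LYP-D3(BJ)/def2-SVP. What do the breaking bonds retain at the saddle point? The bond order of C1-C6 at the transition state, 0.26, and that of C5-O7, 0.28, are about the same. C1-C6 stands at 74% of its change in bond order at the transition state, and C5-O7 stands at 73% of its change in bond order. What have the forming bonds acquired by then? The bond order of C1-O7 at the transition state, 0.16, is smaller than that of C6-C5, 0.38. C6-C5 stands at 38% of its change in bond order at the transition state, and C1-O7 stands at 15% of its change in bond order.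

Is there a sequence to be seen? Along the path C1-C6 changes before C1-O7, and along the path C5-O7 changes before C1-O7. The path has a single stage. The four forming and breaking bonds have made 50% of their change in bond order on average at the transition state. As to where the saddle point stands on the path, the blind forecast that the transition state would be central holds: the saddle point is central.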